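All that lay before the forecaster in this case were the structures, the bonds that change, the level and the medium; no number of the calculation lay before it. The step as drawn is `CC[C:4]1=[CH:3][CH2:7][S:5](=O)(=O)[C@@H:6]1c1ccccc1>>CC/[C:4]([CH:3]=[CH2:7])=[CH:6]/c1ccccc1.O=[S:5]=O`. As drawn, from left to right, this step is a cheletropic loss of sulfur dioxide from a 3-sulfolene to a diene.

The drawing settles a good deal. The ring has five members: S5, C6, C4, C3 and C7. S5 carries two oxygens, C6 carries a phenyl group and a hydrogen, C4 carries an ethyl group, and C7 is a methylene. Both C7-S5 and C6-S5 break, so the ring opens and sulfur dioxide leaves. C3-C4 drops to a single bond, and C7-C3 and C4-C6 each rise to a double bond. In the diene the phenyl group stands on C6, a carbon of the new double bond C4-C6. The drawing leaves open how far each bond has gone at the transition state, and how high that point stands.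

The forecaster reasoned that the substituents would make the breaking of the two bonds unequal. The phenyl group on C6 should take up the radical or allylic character developing at that carbon as C6-S5 lengthens. C7 would have no such help as a bare methylene. The forecaster expected C6-S5 to be distinctly longer than C7-S5 at the transition state. The forecaster argued that this same stabilisation at C6 should trim the barrier of the unsubstituted ring. It reasoned that the extended conjugation of the product diene should trim it further. The forecaster pictured both bonds stretched but neither severed at the transition state. It pictured the diene as only partly developed. It concluded that the transition state would be central.

The optimised structures speak to the lengths, beginning on the methylene side. The path opens with C7-S5 measuring 1.84 Å at the reactant end of the path and reaches C7-S5 measuring 2.29 Å at the transition state. The forecast of 2.25 Å for C7-S5 came out 0.04 Å too short, which counts as a hit. The phenyl side comes next. Here the path starts from C6-S5 measuring 1.87 Å at the reactant end of the path and arrives at C6-S5 measuring 2.43 Å at the transition state. The forecast of 2.55 Å for C6-S5 came out 0.12 Å too long, which counts as a hit. Set side by side, C6-S5 at the transition state, 2.43 Å, is longer than C7-S5, 2.29 Å.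

For what follows, the charges are IAO charges and the bond orders are of Wiberg's kind, in the IAO basis, at B3LYP-D3(BJ)/def2-SVP. The saddle point carries a C7-S5 bond order of 0.36 at the transition state beside a C6-S5 bond order of 0.28. The bond order of C6-S5 at the transition state, 0.28, is smaller than that of C7-S5, 0.36. The carbon framework of the diene shows a C7-C3 bond order of 1.37 at the transition state, a C4-C6 bond order of 1.32 and a C3-C4 bond order of 1.48. C7-S5 stands at 52% of its change in bond order, and C6-S5 stands at 64% of its change in bond order. The two breaking bonds have made 58% of their change in bond order on average. As to the look of the transition state, the blind forecast that the transition state would be central holds: this is a central transition state. The path runs in one stage.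

The charges on the three atoms of the two breaking bonds can be traced over the same stretch of the path. The sulfur goes in with a charge of 1.89 e on S5 at the reactant end of the path and shows a charge of 1.48 e on S5 at the transition state. The methylene carbon has a charge of -0.44 e on C7 at the reactant end of the path and then a charge of -0.33 e on C7 at the transition state. The carbon bearing the phenyl group has a charge of -0.29 e on C6 at the reactant end of the path and then a charge of -0.17 e on C6 at the transition state.

There remains the energy of the step. What follows is electronic energy with zero-point energy at ωB97M-V/def2-TZVP on geometries from B3LYP-D3(BJ)/def2-SVP in the gas phase wherever nothing else is named, with each barrier counted from the minimum at the reactant end of the path. For the step as drawn, the calculation arrives at a 13.7 kcal/mol reaction energy in electronic energy with zero-point energy between the minima at the two ends of the path at ωB97M-V/def2-TZVP//B3LYP-D3(BJ)/def2-SVP in the gas phase. The saddle point stands at a 33.8 kcal/mol barrier in electronic energy with zero-point energy above the minimum at the reactant end of the path at ωB97M-V/def2-TZVP//B3LYP-D3(BJ)/def2-SVP in the gas phase. The blind forecast of 30.0 kcal/mol for the barrier in electronic energy with zero-point energy above the minimum at the reactant end of the path at ωB97M-V/def2-TZVP//B3LYP-D3(BJ)/def2-SVP in the gas phase came out 3.8 kcal/mol too low.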